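At the reactant end of the path two separate molecules stand on the page, an azide and an alkene, with no bond between them. The step as drawn is `C=CC[N:7]=[N+:9]=[N-:2].CC/[CH:8]=[CH:6]/C>>C=CC[N:7]1[N:9]=[N:2][C@H:6](C)[C@H:8]1CC`. As drawn, from left to right, this step is a 1,3-dipolar cycloaddition of an azide to an alkene.

The azide is a chain of three nitrogen atoms, N7, N9 and N2, and N7 carries a three-carbon group that ends in a terminal double bond. That terminal double bond is drawn unchanged on both sides of the arrow. The alkene has its double bond between C8 and C6. C8 carries the ethyl group, C6 carries the methyl group, and each of the two carbons keeps one hydrogen on both sides of the arrow.

Two bonds form. N7-C8 joins one end of the nitrogen chain to one alkene carbon, and N2-C6 joins the other end of the chain to the other alkene carbon. The drawn product holds a five-membered ring, which runs N7, N9, N2, C6, C8 and back to N7. In that ring N7-N9 drops to a single bond and C8-C6 drops to a single bond, while N9 and N2 are drawn with a double bond on both sides of the arrow. C6 and C8 are stereocentres in the drawn product. No atom leaves: every atom of the two molecules is found again in the ring compound.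

Following this step along its path takes two conventions. Unless something else is named, an energy here is an electronic energy at B3LYP-D3(BJ)/def2-SVP in the gas phase and a barrier is counted from the complex of the two partners. Charges are IAO charges and bond orders are Wiberg bond orders in the IAO basis.

Where on the path does the transition state lie? 42% of the stretch of the path in which the bonds change lies before the transition state. The atoms to look at there are N7 and C8 on one side of the ring and N2 and C6 on the other: at 42% of the stretch of the path in which the bonds change, the electronic energy at B3LYP-D3(BJ)/def2-SVP in the gas phase is 18.9 kcal/mol above the complex of the two partners, with N7-C8 at 2.18 Å (bond order 0.30), N2-C6 at 2.16 Å (0.35).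

How far have the two forming bonds come at this saddle point? At the transition state the two forming bonds stand, on average, at 33% of their change in bond order; under 40% counts as early and over 60% as late, so it is early; the per cent of the stretch measures something else, the place on the way.

How high does the transition state stand? The calculation gives an 18.9 kcal/mol barrier at B3LYP-D3(BJ)/def2-SVP in the gas phase, in electronic energy, above the complex of the two partners. Beside it stands a 24.0 kcal/mol barrier at ωB97M-V/def2-TZVP//B3LYP-D3(BJ)/def2-SVP in the gas phase, in electronic energy, above the complex of the two partners.

The path has a single stage. C8 and C6 are again the carbons to watch, each facing its nitrogen. Return once more to N7-C8 and N2-C6: at 74% of the stretch of the path in which the bonds change, the electronic energy at B3LYP-D3(BJ)/def2-SVP in the gas phase is 6.6 kcal/mol above the complex of the two partners, with N7-C8 at 1.87 Å (bond order 0.68), N2-C6 at 1.78 Å (0.76). At 74% of that stretch the path is not yet at its end: the energy there lies 31.4 kcal/mol above the minimum at the product end of the path. For the step the calculation finds a reaction energy of -24.8 kcal/mol at B3LYP-D3(BJ)/def2-SVP in the gas phase, in electronic energy, between the minima at the two ends of the path.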